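`COC[N:6]=[N+:9]=[N-:7].Fc1ccccc1[C:3]#[CH:4]>>COC[n:6]1[n:9][n:7][c:3](-c2ccccc2F)[cH:4]1`

`C=C[N:6]=[N+:9]=[N-:7].Fc1ccccc1[C:3]#[CH:4]>>C=C[n:6]1[n:9][n:7][c:3](-c2ccccc2F)[cH:4]1`

Read from left to right, both reactions drawn here are of one class: each is a 1,3-dipolar cycloaddition of an azide to an alkyne.

What stays the same in the methoxymethyl member and the vinyl member is the alkyne, whose triple bond joins C3 and C4. C4 is the terminal carbon and carries a hydrogen. C3 carries a benzene ring, and that ring bears a fluorine on the carbon neighbouring the point of attachment. The azide unit is also common to both: a chain of three nitrogens in which N6 carries the substituent, N9 is the central atom with a formal positive charge, and N7 is the terminal atom with a formal negative charge. In each reaction two bonds form, N6-C4 and N7-C3, and none is drawn as breaking. The one group that is changed sits directly on N6, an atom that gains a bond. In the methoxymethyl member, N6 is attached to a methylene carbon, which carries an oxygen bearing a methyl group. In the vinyl member, N6 is attached to one carbon of a carbon-carbon double bond, whose other end is a methylene carbon. Each product is a triazole, a five-membered ring of three nitrogens and two carbons. Around this ring the atoms run N6, N9, N7, C3, C4. The changed group stays on N6, the fluorinated benzene ring on C3 and the hydrogen on C4.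

One set of geometries, from B3LYP-D3(BJ)/def2-SVP, serves both levels; the zero of both barriers is the separated molecules; all barriers here are electronic energies in the gas phase; no lower barrier is named where the two lie within 1.0 kcal/mol. For the methoxymethyl member the barrier at M06-2X/def2-TZVP is 21.9 kcal/mol, for the vinyl member it is 24.2 kcal/mol: the methoxymethyl member has the lower barrier, by 2.3 kcal/mol. At ωB97M-V/def2-TZVP the calculation gives 19.6 kcal/mol for the methoxymethyl member and 21.5 kcal/mol for the vinyl member; between the two lies a gap of 1.9 kcal/mol, the methoxymethyl member being the lower. Between M06-2X/def2-TZVP and ωB97M-V/def2-TZVP the two barriers move by -2.3 kcal/mol (the methoxymethyl member) and -2.7 kcal/mol (the vinyl member); the gap, the vinyl member's barrier less the methoxymethyl member's, goes from +2.3 kcal/mol to +1.9 kcal/mol: a move of 0.4 kcal/mol. Across 420 counted pairs of 327 reactions in this class, the sizes of the moves have these medians: 2.6 kcal/mol for a barrier, 0.1 kcal/mol for a gap; for eight of ten gaps the move is 0.3 kcal/mol or less; where the gap is called at M06-2X/def2-TZVP, in 229 pairs, the order holds at ωB97M-V/def2-TZVP in 217, turns in none and is too close to call in 12; this pair is one of those counted. For a further pair of this class, the gap at ωB97M-V/def2-TZVP is estimated as the gap at M06-2X/def2-TZVP, plus or minus 0.3 kcal/mol in eight cases of ten; a barrier by itself moves by 2.6 kcal/mol in the median, at least twice as far as a gap (0.1 kcal/mol); these numbers are on the change of level alone, not on how true either level is. For this pair the gap's move is 0.4 kcal/mol: beyond the 0.3 kcal/mol that covers eight cases of ten; the order of the two holds, with the methoxymethyl member the lower at M06-2X/def2-TZVP as at ωB97M-V/def2-TZVP.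

How often such an estimate holds was counted on some computed cases of the class; for further cases it may hold less often.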